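Look at `[CH3:1][CH2:6][CH2:3][CH:9]=[O:2]` and ask what a forecaster who has only the drawing would think first. The forecaster pictured a ring of reacting atoms in which O2 takes H1 from C1 while the carbon chain gives way. You can read the bookkeeping off the drawing yourself: `[CH3:1][CH2:6][CH2:3][CH:9]=[O:2]>>[CH2:1]=[CH2:6].[OH:2][CH:9]=[CH2:3]`. O2-H1 forms, C1-H1 breaks and C6-C3 breaks. C1-C6 rises to a double bond, C3-C9 rises to a double bond, and C9-O2 drops to a single bond. The products are `C=C` and `C=CO`.

How high should the barrier be? The forecaster reasoned that the products would lie above the reactant, since a carbonyl pi bond and a carbon-carbon sigma bond are traded for two carbon-carbon pi bonds. It reasoned that the back reaction onto an unactivated alkene would have a cost of its own, and that no substituent would ease the breaking bonds. The forecaster assumed that a pure functional with a small basis would give a figure somewhat under its first estimate, and it guessed accordingly.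

Where should the hydrogen sit? The forecaster judged the oxygen a middling acceptor and expected the primary bond to hydrogen to be unactivated. It expected H1 to be a little beyond the middle of its transfer, and it expected H1 to be closer to oxygen than to carbon. As for the look of the transition state, the forecaster thought it somewhat product-like, but it concluded that central would be the right word.

The saddle point and the energies at B97-D3/def2-mSVP are those of the data set of Grambow, Pattanaik and Green: electronic energies in the gas phase, each side as the set optimised it, the molecules of a side together as one complex. The set checked that the motion of the imaginary mode fits the bonds that change and reports no path followed down from the saddle point. Bond orders (Wiberg, IAO basis) and IAO charges are ours, at B3LYP-D3(BJ)/def2-SVP on the set's geometries, as is any energy named at that level.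

Take the geometry before the energies. The reacting atoms form a ring of six atoms at the saddle point. What does the new bond to oxygen look like there? The optimised structure has O2-H1 measuring 1.18 Å at the transition state, beside O2-H1 measuring 0.98 Å in the products' complex. On this bond, the blind forecast of 1.26 Å for O2-H1 at the transition state came out 0.08 Å too long, which counts as a hit. Now turn to the bond that H1 gives up. The calculation finds C1-H1 measuring 1.42 Å, set against C1-H1 measuring 1.10 Å in the reactant. The blind forecast of 1.37 Å for C1-H1 at the transition state came out 0.05 Å too short, which counts as a hit. The carbon chain shows C6-C3 measuring 2.32 Å, against C6-C3 measuring 1.53 Å in the reactant.

How high is the climb? Computed, it is a 52.9 kcal/mol barrier above the reactant. As to that height, the blind forecast of 57.0 kcal/mol for the barrier came out 4.1 kcal/mol too high. The two sides differ by a 34.5 kcal/mol reaction energy. For the way back you have a reverse barrier of 18.5 kcal/mol above the products' complex.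

How far has each bond come at the saddle point? In bond orders, O2-H1 has made 62% of its change in bond order at the transition state, and C1-H1 has made 64% of its change in bond order. For the chain, C6-C3 has made 68% of its change in bond order. Over all of them, the three forming and breaking bonds have made 65% of their change in bond order on average. Regarding the character of the saddle point, the blind forecast that the transition state would be central does not hold: this is a late transition state.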